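`C[C:2]([N+](=O)[O-])=[CH2:10].FC(F)(F)[C:3](=[O:6])[O:9][OH:7]>>C[C@:2]1([N+](=O)[O-])[CH2:10][O:7]1.FC(F)(F)[C:3]([OH:6])=[O:9]`

`C[C:2](C)=[CH2:10].FC(F)(F)[C:3](=[O:6])[O:9][OH:7]>>C[C:2]1(C)[CH2:10][O:7]1.FC(F)(F)[C:3]([OH:6])=[O:9]`

Read from left to right, both reactions drawn here are of one class: each is an epoxidation of an alkene by a peracid (the Prilezhaev reaction).

One swap separates the two drawings: the nitro member has a nitro group on C2, and the methyl member has a methyl group there. The rest is common to both. C2 also carries a methyl group in each alkene and is double-bonded to C10, a methylene end. The peracid is the same too: a trifluoromethyl group on C3, C3 double-bonded to O6 and single-bonded to O9, then the peroxide link from O9 to O7, with H7 on O7.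

Bond changes, the same for both members: C10-O7 and C2-O7 form, O7-O9 breaks, O7-H7 breaks and H7-O6 forms. C10-C2 drops to a single bond, O9-C3 rises to a double bond and C3-O6 drops to a single bond.

The swapped group sits directly on C2, an atom that gains a bond to O7.

The products are an epoxide, with O7 bridging C2 and C10, and trifluoroacetic acid, with the former H7 on O6. In the nitro member's epoxide, C2 bears the nitro group and a methyl group, with its configuration drawn; in the methyl member's epoxide, C2 bears two methyl groups.

Both kinds of energy rest on the geometries computed at B3LYP-D3(BJ)/def2-SVP, and the harmonic frequencies are computed there too; a gap is called only where it is larger than 1.0 kcal/mol; for either member a barrier is the height above the separated molecules; the level and the medium stay the same throughout: B3LYP-D3(BJ)/def2-SVP, in the gas phase; zero-point-corrected means that the zero-point energy of the harmonic vibrations is added to the electronic energy.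

In electronic energy the calculation gives 12.6 kcal/mol for the nitro member and 4.7 kcal/mol for the methyl member; the methyl member's is the lower by 7.9 kcal/mol.

In the zero-point-corrected energy, the nitro member has a barrier of 12.2 kcal/mol and the methyl member one of 4.6 kcal/mol; the methyl member's is the lower by 7.6 kcal/mol.

The barriers move by -0.4 kcal/mol for the nitro member and by -0.1 kcal/mol for the methyl member between electronic energy and the zero-point-corrected energy; the gap, the methyl member's barrier less the nitro member's, goes from -7.9 kcal/mol to -7.6 kcal/mol: a move of 0.3 kcal/mol.

Among 551 counted pairs that 404 reactions of the class form, a barrier's move has a median size of 0.2 kcal/mol, a gap's move one of 0.1 kcal/mol, and eight of ten gaps move by no more than 0.3 kcal/mol; of the 390 pairs whose gap is called in electronic energy, the order is kept in the zero-point-corrected energy by 380, turned round by none and too close to call for 10; this pair is among those counted.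

As for a further pair of this class, carry the gap over from electronic energy to the zero-point-corrected energy unchanged and allow 0.3 kcal/mol, which covers eight cases of ten; a single barrier is another matter: its median move, 0.2 kcal/mol, is at least twice the gap's, 0.1 kcal/mol; what is counted is how the change of the kind of energy carries through a pair, not the error of the harmonic treatment.

This pair's gap moves by 0.3 kcal/mol, within the 0.3 kcal/mol that eight of ten keep; the order of the two holds, with the methyl member the lower in electronic energy as in the zero-point-corrected energy.

How often such an estimate holds was counted on some computed cases of the class; for further cases it may hold less often.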